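`N#C[C:4]1=[CH:2][CH:3]=[CH:1]C1.CC[CH:6]=[S:9]`

Six atoms make up the ring in which the bonds change, C1, C3, C2, C4, S9 and C6, in the reaction `N#C[C:4]1=[CH:2][CH:3]=[CH:1]C1.CC[CH:6]=[S:9]>>CC[C@@H:6]1[C@H:1]2C[C@:4](C#N)([CH:2]=[CH:3]2)[S:9]1`. The step drawn here, read from left to right, is a hetero-Diels-Alder reaction of a diene with a thiocarbonyl compound.

What does the drawing alone demand? C1-C6 forms and C4-S9 forms. C6-S9 drops to a single bond, C1-C3 and C2-C4 each drop to a single bond, and C3-C2 rises to a double bond. C4 carries the cyano group and C6 the ethyl group. The transition state is endo, with the ethyl group as the reference. What has to be known before anyone speaks of the barrier? How high does this saddle point stand, in which kind of energy, and counted from where?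

A convention comes first: unless the sentence names something else, read every energy as electronic energy at ωB97M-V/def2-TZVP on geometries from B3LYP-D3(BJ)/def2-SVP in the gas phase and every barrier as measured from the separated molecules. On that convention the calculation finds a barrier of 8.7 kcal/mol at ωB97M-V/def2-TZVP//B3LYP-D3(BJ)/def2-SVP in the gas phase, in electronic energy, above the separated molecules. Is that the number to carry away? Bare electronic energy leaves the vibrations out. With zero-point energy included, the step shows a barrier of 10.5 kcal/mol at ωB97M-V/def2-TZVP//B3LYP-D3(BJ)/def2-SVP in the gas phase, in electronic energy with zero-point energy, above the separated molecules. What does enthalpy make of the same saddle point? It carries a barrier of 9.8 kcal/mol at ωB97M-V/def2-TZVP//B3LYP-D3(BJ)/def2-SVP in the gas phase, in enthalpy, above the separated molecules. Free energy is the next kind to ask for. The harmonic treatment brings a barrier of 24.0 kcal/mol at ωB97M-V/def2-TZVP//B3LYP-D3(BJ)/def2-SVP in the gas phase, in free energy (harmonic, 1 atm), above the separated molecules.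

Can the soft vibrations be trusted as harmonic? The treatment of low modes after Grimme places each vibration's entropy between that of a harmonic oscillator and that of a free rotor, the closer to the rotor the softer the vibration, while zero-point energy and enthalpy stay harmonic. Under that treatment the saddle point carries a barrier of 24.2 kcal/mol at ωB97M-V/def2-TZVP//B3LYP-D3(BJ)/def2-SVP in the gas phase, in free energy (low modes after Grimme, 1 atm), above the separated molecules.

Which standard state is meant? With the standard state changed, the harmonic route comes to a barrier of 22.1 kcal/mol at ωB97M-V/def2-TZVP//B3LYP-D3(BJ)/def2-SVP in the gas phase, in free energy (harmonic, 1 M), above the separated molecules. On that same standard state, the route through the low modes comes to a barrier of 22.3 kcal/mol at ωB97M-V/def2-TZVP//B3LYP-D3(BJ)/def2-SVP in the gas phase, in free energy (low modes after Grimme, 1 M), above the separated molecules.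

Where does the step lead? The product is `CC[C@H]1S[C@@]2(C#N)C=C[C@@H]1C2`. The step has a -24.4 kcal/mol reaction energy at ωB97M-V/def2-TZVP//B3LYP-D3(BJ)/def2-SVP in the gas phase, in electronic energy, between the minima at the two ends of the path. The step shows a -18.4 kcal/mol reaction energy at B3LYP-D3(BJ)/def2-SVP in the gas phase, in electronic energy, between the minima at the two ends of the path.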